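What barrier does this acyl shift have, and what can I carry from it to a next step of the same class?

Let us begin with the groups on the two nitrogens in `COC(OC)/[N:8]=[CH:7]/[N:2](C)[C:9](C)=O>>COC(OC)[N:8](/[CH:7]=[N:2]/C)[C:9](C)=O`. N2 has three single bonds: one to a methyl group, one to C7 and one to C9, the carbonyl carbon of an acetyl group. N8 has two neighbours: the central carbon of a dimethoxymethyl group, which carries two methoxy groups and a hydrogen, and C7, joined to it by a double bond. C7 bears one hydrogen and stands between the two nitrogens.

As drawn, from left to right, this step is a 1,3-shift of an acyl group between the two nitrogens of an amidine.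

The C9-N2 bond breaks, and N2 is left with its methyl group and C7. The new C9-N8 bond forms, and N8 now bears the acetyl group as well as the dimethoxymethyl group and C7. C7-N8 drops to a single bond, and N2-C7 rises to a double bond.

Electronic energies in the gas phase, barriers from the reactant at its lowest located minimum; both levels on geometries from B3LYP-D3(BJ)/def2-SVP. This step's barrier is 42.3 kcal/mol at M06-2X/def2-TZVP and 40.2 kcal/mol at ωB97M-V/def2-TZVP: it moves by -2.1 kcal/mol. Its class, 76 steps computed alike, has a median of -1.8 kcal/mol for that change, with eight of ten from -2.2 kcal/mol to -1.3 kcal/mol: this step lies inside that span. What carries over to a next step computed alike is the barrier at M06-2X/def2-TZVP plus the class's median, with an allowance of 0.5 kcal/mol, as an estimate of the barrier at ωB97M-V/def2-TZVP: it held in eight of ten or more of these steps. Left as it stands, this step's 42.3 kcal/mol at M06-2X/def2-TZVP lies 2.1 kcal/mol from its barrier at ωB97M-V/def2-TZVP; with the median added the sum reads 40.5 kcal/mol and misses by 0.3 kcal/mol: within the allowance. The 76 steps counted include this step.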